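Question: in `C[N:7]1[C:8](=O)[CH:2](C)[CH:1]1C>>C/[N:7]=[CH:1]\C.C[CH:2]=[C:8]=O`, where C1-C2 and N7-C8 have to break while C2-C8 and C1-N7 each rise to a double bond, what is the barrier in two kinds of calculation, and where does this step stand among its like?

Steps of two public data sets, computed anew, with the same pattern of forming, breaking and order-changing bonds between the same elements make up its class.

No new bond joins atoms that were apart in the reactant. The reactant `C[N:7]1[C:8](=O)[CH:2](C)[CH:1]1C` is a beta-lactam, a neutral cyclic amide whose ring holds four atoms: N7, C8, C2 and C1. N7 is the amide nitrogen; it carries a methyl group, has no hydrogen, and is bonded to C8 and C1. C8 is the carbonyl carbon, with its oxygen on a drawn double bond, and its other ring neighbour is C2. C2 carries a methyl group and one hydrogen. C1 also carries a methyl group and one hydrogen. The two bonds that break, C1-C2 and N7-C8, lie opposite each other in the ring and share no atom. The other two ring bonds, C2-C8 and C1-N7, stay in place and each ends up in a different product. The methyl groups, the two ring hydrogens and the carbonyl oxygen all stay on their atoms. At the saddle point the reacting atoms form a ring of four atoms.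

The step gives two neutral molecules and no ring. One is the imine `C/[CH:1]=[N:7]\C`, with its new double bond C1-N7. The other is the ketene `C[CH:2]=[C:8]=O`, with its new double bond C2-C8, and C8 now bears double bonds to C2 and to oxygen.

On geometries from B3LYP-D3(BJ)/def2-SVP throughout: electronic energies in the gas phase, with barriers from the minimum at the reactant end of the path. 0.0 kcal/mol: by so much this step's barrier moves from B3LYP/def2-SVP, 66.3 kcal/mol, to B3LYP-D3(BJ)/def2-SVP, 66.3 kcal/mol. Over 85 steps of the class, computed alike, that change has a median of -0.5 kcal/mol; its middle eight tenths run from -0.8 kcal/mol to +0.1 kcal/mol: this step lies inside that span. The class's median move, -0.5 kcal/mol, is small: what counts on a next step of this class computed alike is the allowance: the barrier at B3LYP/def2-SVP with the median added came within 0.6 kcal/mol of the barrier at B3LYP-D3(BJ)/def2-SVP in eight of ten or more of these steps. On this step itself 66.3 kcal/mol with the median added gives 65.8 kcal/mol, 0.5 kcal/mol from the 66.3 kcal/mol at B3LYP-D3(BJ)/def2-SVP: within that allowance; with nothing added the two barriers lie 0.0 kcal/mol apart; this step is one of the 85 steps counted.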